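`[NH:6]=[CH2:3].C[CH:4]1C[C:5]1(N)[CH3:8]`

C5 of the three-membered ring in `C[CH:4]1C[C:5]1(N)[CH3:8]` carries an amino group and the methyl carbon C8, and its ring neighbour C4 carries a methyl group. The third ring atom is a methylene carbon. The other molecule, `[NH:6]=[CH2:3]`, has a carbon-nitrogen double bond between C3 and N6, with hydrogen on both ends. The reaction as drawn is `[NH:6]=[CH2:3].C[CH:4]1C[C:5]1(N)[CH3:8]>>C[CH:4](C[C:5](N)=[CH2:8])[NH:6][CH3:3]`. Across the arrow, H8 leaves the methyl carbon C8 for C3, and N6 attaches to C4: C8-H8 breaks, H8-C3 forms, C5-C4 breaks and C4-N6 forms. C5-C4 is a ring bond, so the three-membered ring opens. Two bonds form and two break. C5-C8 rises to a double bond and C3-N6 drops to a single bond, in the same step. The product keeps the amino group on C5, and C3 has become a methyl group on N6. At the saddle point the reacting atoms H8, C3, N6, C4, C5 and C8 form a ring of six atoms. The saddle point and the minima on both sides were optimised at B3LYP-D3(BJ)/def2-SVP; each other level is a single point on those geometries. How high is the barrier of this step, and how far does that number differ from one level to the next? What does the dispersion term contribute? Barriers are counted from the separated molecules; unless something else is named they are given in electronic energy, in the gas phase, at B3LYP-D3(BJ)/def2-SVP. B3LYP/def2-SVP differs from the geometry's own level by the dispersion term, and at B3LYP-D3(BJ)/def2-SVP, in electronic energy, the D3(BJ) dispersion term lowers the barrier, counted from the separated molecules, by 7.2 kcal/mol. M06-2X/def2-TZVP differs from the geometry's own level in functional and in basis set, and set against B3LYP-D3(BJ)/def2-SVP, M06-2X/def2-TZVP//B3LYP-D3(BJ)/def2-SVP raises the barrier, counted from the separated molecules, by 14.4 kcal/mol, both in electronic energy in the gas phase. Now the barriers themselves, from the geometry's own level onward. On the geometries optimised at B3LYP-D3(BJ)/def2-SVP, the saddle point's and those of the minima on both sides, the barrier in electronic energy above the separated molecules in the gas phase comes to 53.3 kcal/mol at B3LYP-D3(BJ)/def2-SVP, 60.6 kcal/mol at B3LYP/def2-SVP and 67.7 kcal/mol at M06-2X/def2-TZVP.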